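Which bonds have to be made and broken in `C[Se@@:9](=[O:5])[CH2:2][CH2:3]c1cccc(C#N)c1>>C[Se:9][OH:5].N#Cc1cccc([CH:3]=[CH2:2])c1`? The step drawn here, read from left to right, is a selenoxide syn elimination. H3-O5 forms, while H3-C3 and C2-Se9 break.

Now look at what you have on the left. Se9 carries a methyl group, the doubly bonded O5 and the carbon C2, and you see its configuration drawn as a defined one. C2 is joined to C3, and C3 carries H3 and a benzene ring with a cyano group meta to the chain. Where does H3 go? It passes from C3 to O5. And C2? It leaves Se9, and C3-C2 rises to a double bond.

What do you get on the right? You get two molecules. In `C[Se:9][OH:5]`, Se9 keeps its methyl group and is singly bonded to O5, and O5 now carries the former H3. In `[CH2:2]=[CH:3]c1cccc(C#N)c1`, the ring bears a vinyl group: C3 is the carbon attached to the ring, and C2 is the methylene end.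

As its zero a barrier has the reactant at its lowest located minimum; a solvent model enters by single points alone, on the geometries optimised in the gas phase; the level is B3LYP-D3(BJ)/def2-SVP throughout, and the kind of energy is electronic. In the gas phase this step's barrier is 17.9 kcal/mol; in a conductor-like polarizable continuum model of acetonitrile it is 19.1 kcal/mol; the shift with the change of medium is +1.2 kcal/mol. Looking at all 134 counted steps of this class, this change of medium moves the barrier by +2.1 kcal/mol in the median; +0.8 kcal/mol to +3.0 kcal/mol covers eight of ten steps; this step, itself counted, lies within that span. Turning to a further step of this class, the barrier in the conductor-like model of acetonitrile is estimated as the one in the gas phase plus 2.1 kcal/mol; the margin on that is 1.3 kcal/mol, the span's greatest distance from the median; the margin is as wide as the shift scatters in the class and says nothing of a model's accuracy; more than half of the median shift is margin here (1.3 kcal/mol of 2.1 kcal/mol): the direction carries to a further step, the size much less so. Taking this step as the case, 17.9 kcal/mol plus 2.1 kcal/mol is 20.0 kcal/mol, while the conductor-like model of acetonitrile gives 19.1 kcal/mol, a distance of 0.9 kcal/mol, inside the margin; had nothing been added, 1.2 kcal/mol would lie between the two.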